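`[H]/N=[CH:3]\[C:4](=[C:7](/O)C(=O)O)[NH2:2]`

I start with the ring. At the saddle point the reacting atoms C3, C4 and C7 form a ring of three atoms. That tells me what kind of step this is: one carbon slides from its neighbour to the next carbon along.

Let me read the reactant, `[H]/N=[CH:3]\[C:4](=[C:7](/O)C(=O)O)[NH2:2]`. C3 is the imine carbon. It is bonded to C4. C4 carries the amino nitrogen N2 and is drawn with a double bond to C7. C7 carries the hydroxyl group and the carboxylic acid group.

Now the product, `[H]/N=[CH:3]\[C:7](O)(C(=O)O)[C-:4]=[NH2+:2]`. C3 is attached to C7. So C7-C3 forms and C4-C3 breaks. C7 now has four single bonds as drawn. C7-C4 drops to a single bond. C4-N2 rises to a double bond. C4 is left with two neighbours and a formal negative charge, and N2 bears the formal positive charge. No atom leaves the molecule; the whole step is `[H]/N=[CH:3]\[C:4](=[C:7](/O)C(=O)O)[NH2:2]>>[H]/N=[CH:3]\[C:7](O)(C(=O)O)[C-:4]=[NH2+:2]`.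

I need a convention for the energies: unless something else is named, an energy here is an electronic energy at B3LYP-D3(BJ)/def2-SVP in the gas phase, and a barrier is counted from the minimum at the reactant end of the path. The saddle point and the two minima were optimised there, and every other level is a single point on those structures.

What is open? How much does the barrier move when I change the level? What does the dispersion term do to it? And how high is the barrier at each level?

I take the dispersion term to begin with: at B3LYP-D3(BJ)/def2-SVP, in electronic energy, the D3(BJ) dispersion term moves the barrier, counted from the minimum at the reactant end of the path, by 0.3 kcal/mol, which counts as about the same.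

Next level. The calculation gives that in electronic energy in the gas phase, the change from B3LYP-D3(BJ)/def2-SVP to M06-2X/def2-TZVP//B3LYP-D3(BJ)/def2-SVP lowers the barrier, counted from the minimum at the reactant end of the path, by 1.9 kcal/mol.

Then the remaining one. Here, in electronic energy in the gas phase, the change from B3LYP-D3(BJ)/def2-SVP to ωB97M-V/def2-TZVP//B3LYP-D3(BJ)/def2-SVP lowers the barrier, counted from the minimum at the reactant end of the path, by 1.9 kcal/mol.

Now the barriers themselves, in the same order of levels. The calculation gives that, keeping the structures of the saddle point and of the minima on both sides as B3LYP-D3(BJ)/def2-SVP gave them, the barrier in electronic energy above the minimum at the reactant end of the path in the gas phase is 62.7 kcal/mol at B3LYP-D3(BJ)/def2-SVP, 63.0 kcal/mol at B3LYP/def2-SVP, 60.7 kcal/mol at M06-2X/def2-TZVP and 60.7 kcal/mol at ωB97M-V/def2-TZVP.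

The reaction energies get their own turn. How does the product end stand against the reactant end at each level? At the geometry's own level the calculation gives a reaction energy in electronic energy between the minima at the two ends of the path at B3LYP-D3(BJ)/def2-SVP in the gas phase that comes to 35.8 kcal/mol. With the dispersion term left out it gives a reaction energy in electronic energy between the minima at the two ends of the path at B3LYP/def2-SVP//B3LYP-D3(BJ)/def2-SVP in the gas phase that comes to 36.9 kcal/mol. The next single point gives a reaction energy in electronic energy between the minima at the two ends of the path at M06-2X/def2-TZVP//B3LYP-D3(BJ)/def2-SVP in the gas phase that comes to 33.5 kcal/mol. The final single point gives a reaction energy in electronic energy between the minima at the two ends of the path at ωB97M-V/def2-TZVP//B3LYP-D3(BJ)/def2-SVP in the gas phase that comes to 30.9 kcal/mol.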